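`O=[C:7]=[CH2:3].C[CH:6](C)[CH:5](O)[OH:2]`

Look at the ring of atoms in which the bonds change: at the saddle point of this step the six reacting atoms H2, O2, C5, C6, C7 and C3 form it, and the reaction as drawn is `O=[C:7]=[CH2:3].C[CH:6](C)[CH:5](O)[OH:2]>>O[CH:5]=[O:2].C[CH:6](C)[C:7](=O)[CH3:3]`. A class here gathers steps in which the same bonds change; in this step a carbon-carbon bond forms, a carbon-hydrogen bond forms, a carbon-carbon bond breaks, a hydrogen-oxygen bond breaks, a carbon-oxygen single bond becomes a double bond and a carbon-carbon double bond becomes a single bond; its fellow members are steps that start from two molecules, from a public data set, recomputed here. Membership goes by the changing bonds and by which of them share an atom, not by what else the molecules bear; the largest member has 10 non-hydrogen atoms.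

What are the two molecules? One is ketene, `[CH2:3]=[C:7]=O`: C7 is the central carbon of its chain, double-bonded to the oxygen and to C3, and C3 is a methylene end bearing two hydrogens. Its partner is `C[CH:6](C)[CH:5](O)[OH:2]`, a geminal diol. Its carbon C5 bears one hydrogen and two hydroxyl groups, one of them O2-H2, and is joined to C6. C6 bears two methyl groups and one hydrogen.

Which bonds change, then? The O2-H2 bond breaks and the H2-C3 bond forms. The C5-C6 bond breaks and the C6-C7 bond forms. C5-O2 rises to a double bond, and C3-C7 drops to a single bond.

And what do you have at the end? Two molecules: formic acid, where C5 now bears its hydrogen, a hydroxyl group and a double bond to O2, and the ketone `[CH3:3][C:7](=O)[CH:6](C)C`, where C7 is a ketone carbon joined to C6 and C3, and C3 is a methyl group with the former H2 as its third hydrogen.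

One level throughout, B3LYP-D3(BJ)/def2-SVP, geometries and harmonic frequencies included; 298.15 K, ideal gases at 1 atm each; in this class two molecules meet at the saddle point; each barrier is taken from the separated molecules. A free energy of activation holds more than the electronic barrier: the changes in zero-point energy and thermal enthalpy, and the entropy change times minus the temperature. This step has an electronic barrier of 54.5 kcal/mol; in free energy it stands at 65.6 kcal/mol: a correction of +11.1 kcal/mol. +12.7 kcal/mol is the entropy term by itself: where two molecules moved and turned freely, one unit does so at the saddle point, and the rest has become vibration. In the 67 steps counted for this class the median correction is +9.3 kcal/mol, four in five from +7.6 kcal/mol to +10.8 kcal/mol; this step's correction lies over that range. An estimate for a further step of the class: its electronic barrier and 9.3 kcal/mol on top, give or take 1.7 kcal/mol; at least four counted steps in five bear that out. Checked on this step itself: 63.8 kcal/mol from the rule, 65.6 kcal/mol from the calculation, a distance of 1.8 kcal/mol, outside the margin. This step's electronic barrier is better taken from ωB97M-V/def2-TZVP, which on the same geometries gives 66.0 kcal/mol.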